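Four bonds change here. I read them off the drawings: `C[N:7](C)[CH2:6][C:8](C)(C)[O:4]N>>C[N:7](C)[C:8](C)(C)[CH2:6][O:4]N`. In the reactant `C[N:7](C)[CH2:6][C:8](C)(C)[O:4]N`, N7 carries two methyl groups and is joined to the methylene carbon C6. C6 is joined to C8, and C8 carries two methyl groups and O4. In the product `C[N:7](C)[C:8](C)(C)[CH2:6][O:4]N`, N7 is joined to C8 and O4 to C6. So C8-N7 forms and C6-O4 forms. C8-O4 breaks and C6-N7 breaks. The link between C6 and C8 is drawn the same on both sides. Nitrogen and oxygen swap places across it. The reacting atoms N7, C6, C8 and O4 form a ring of four atoms at the transition state.

Which other reactions change the same bonds? I want a class to lean on.

The members of the class share this much: C8-N7 and C6-O4 form, and C8-O4 and C6-N7 break, from one reactant molecule, in the RGD1 data set, computed anew at B3LYP-D3(BJ)/def2-SVP. Nothing else is shared by rule. The numbers of the class are counted over the 52 reactions of this class from the RGD1 data set that we have computed anew, each with a path of our own that joins its two ends.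

How close does such a card come over its own members? That is my next question. An energy comes in now. I state the convention once: energies are given in electronic energy at ωB97M-V/def2-TZVP//B3LYP-D3(BJ)/def2-SVP in the gas phase, unless something else is named, and a barrier is counted from the minimum at the reactant end of the path. The test over the members yields a mean absolute error of 4.8 kcal/mol for the card's own estimate of the barrier in electronic energy (the median of the other members), each member left out in turn. As a count, for 31% of the members the left-out estimate lies within two kcal/mol of the calculated barrier. I keep both numbers in view and move on.

Where does the class stand? The anchor is a median barrier of the class of 80.5 kcal/mol in electronic energy above the minimum at the reactant end of the path. That is a median. It is not this reaction's barrier.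

Now my own case. What does the card say for it, and where does that land? Here the class card's estimate of 80.3 kcal/mol for the barrier in electronic energy above the minimum at the reactant end of the path at ωB97M-V/def2-TZVP//B3LYP-D3(BJ)/def2-SVP in the gas phase, made without this reaction, came out 2.1 kcal/mol too low.

The reaction's own saddle point has an 82.4 kcal/mol barrier in electronic energy above the minimum at the reactant end of the path at ωB97M-V/def2-TZVP//B3LYP-D3(BJ)/def2-SVP in the gas phase. Across the whole path I find a reaction energy of 5.6 kcal/mol in electronic energy between the minima at the two ends of the path at ωB97M-V/def2-TZVP//B3LYP-D3(BJ)/def2-SVP in the gas phase.

Now the lengths. I take the two oxygen bonds as a pair, then the two nitrogen bonds. For the class I note a median C6-O4 length of 2.27 Å at the transition states of the class and a median C8-O4 length of 2.32 Å. On the nitrogen side the card has a 10th-percentile C8-N7 length of 1.56 Å and a 10th-percentile C6-N7 length of 1.59 Å.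

What does the card give for this reaction, bond by bond? For the breaking oxygen bond, the class card's estimate of 2.32 Å for C8-O4 at the transition state, made without this reaction, came out 0.13 Å too short. For the forming oxygen bond, the class card's estimate of 2.27 Å for C6-O4 at the transition state, made without this reaction, came out 0.09 Å too long. For the forming nitrogen bond, the class card's estimate of 1.69 Å for C8-N7 at the transition state, made without this reaction, came out 0.07 Å too short. For the breaking nitrogen bond, the class card's estimate of 1.68 Å for C6-N7 at the transition state, made without this reaction, came out 0.02 Å too long.

The optimised saddle point itself has 1.76 Å for C8-N7 and 2.18 Å for C6-O4 and 2.45 Å for C8-O4 and 1.66 Å for C6-N7 at the transition state. Between the two oxygen distances, C8-O4 at the transition state, 2.45 Å, is longer than C6-O4, 2.18 Å.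

How far has each bond changed at that point? A note on the measure before I go on: bond orders are Wiberg bond orders in the IAO basis, at B3LYP-D3(BJ)/def2-SVP. On C8, at the transition state, C8-O4 is further along than C8-N7. Between the two new bonds, at the transition state, C6-O4 is less advanced than C8-N7. Between the two breaking bonds, C8-O4 is further along than C6-N7 at the transition state. Where on the path does the saddle point lie? By the calculation, the transition state is central.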